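The question: for the step below, how far does the barrier of one saddle point differ from level to level on one set of geometries?

In `Cl[C:4]1=[CH:2][CH:8]=[CH:1]C1` the chlorine sits on C4, one end of the conjugated chain of four carbons C4, C2, C8 and C1. The other end, C1, carries a hydrogen, and a methylene group links C1 and C4 within a five-membered ring. In the other reactant, `O=C1[CH:6]=[CH:9]C(=O)C(Br)=C1`, C6 and C9 are the two ends of a ring double bond, each carrying a hydrogen and each standing next to a carbonyl group. The bromine sits on the ring's other carbon-carbon double bond and on neither C6 nor C9.

The step as drawn is `Cl[C:4]1=[CH:2][CH:8]=[CH:1]C1.O=C1C=C(Br)C(=O)[CH:9]=[CH:6]1>>O=C1C=C(Br)C(=O)[C@@H:9]2[C@@H:1]3C[C@@:4](Cl)([CH:2]=[CH:8]3)[C@H:6]12`. As drawn, from left to right, this step is a Diels-Alder reaction. C4-C6 and C1-C9 form. C6-C9, C4-C2 and C8-C1 each drop to a single bond, and C2-C8 rises to a double bond. In the product the methylene group bridges C1 and C4, and C4 still carries the chlorine. At the saddle point the reacting atoms form a ring of six atoms, and the transition state is exo.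

The saddle point and the minima on both sides were optimised at B3LYP-D3(BJ)/def2-SVP, and every other level named below is a single point on those geometries. What does each change of level do to the barrier, and how high does the barrier stand at each one? Here the level is B3LYP-D3(BJ)/def2-SVP in the gas phase, energies are told in electronic energy and a barrier is measured from the separated molecules, save where something else is named.

Start with the dispersion term. At B3LYP-D3(BJ)/def2-SVP, in electronic energy, the D3(BJ) dispersion term lowers the barrier, counted from the separated molecules, by 13.0 kcal/mol. Next comes a change of basis set alone. From B3LYP-D3(BJ)/def2-SVP to B3LYP-D3(BJ)/6-31G(d)//B3LYP-D3(BJ)/def2-SVP the barrier, counted from the separated molecules, moves by 0.2 kcal/mol: the two values count as about the same; both barriers are in electronic energy in the gas phase. Now the basis set stays as it was and another functional takes the place of the first. From B3LYP-D3(BJ)/def2-SVP to PBE0-D3(BJ)/def2-SVP//B3LYP-D3(BJ)/def2-SVP the barrier, counted from the separated molecules, falls by 2.9 kcal/mol; both barriers are in electronic energy in the gas phase. One further functional remains, again with the same basis set. From B3LYP-D3(BJ)/def2-SVP to ωB97X-D/def2-SVP//B3LYP-D3(BJ)/def2-SVP the barrier, counted from the separated molecules, rises by 4.7 kcal/mol; both barriers are in electronic energy in the gas phase.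

With the shifts in hand, how high is the barrier at each level? The barrier in electronic energy above the separated molecules in the gas phase, always with the saddle point and the minima on both sides as optimised at B3LYP-D3(BJ)/def2-SVP, comes to 5.9 kcal/mol at B3LYP-D3(BJ)/def2-SVP, 18.9 kcal/mol at B3LYP/def2-SVP, 5.7 kcal/mol at B3LYP-D3(BJ)/6-31G(d), 3.0 kcal/mol at PBE0-D3(BJ)/def2-SVP and 10.6 kcal/mol at ωB97X-D/def2-SVP.

And what separates the two sides of the step, the two reactants and `O=C1C(Br)=CC(=O)[C@@H]2[C@H]1[C@H]1C=C[C@]2(Cl)C1`? The level of the geometry has a reaction energy that comes to -23.1 kcal/mol in electronic energy between the separate, relaxed molecules of the two sides at B3LYP-D3(BJ)/def2-SVP in the gas phase. Then the calculation gives a reaction energy that comes to -11.5 kcal/mol in electronic energy between the separate, relaxed molecules of the two sides at B3LYP/def2-SVP//B3LYP-D3(BJ)/def2-SVP in the gas phase. The changed basis set brings a reaction energy that comes to -23.3 kcal/mol in electronic energy between the separate, relaxed molecules of the two sides at B3LYP-D3(BJ)/6-31G(d)//B3LYP-D3(BJ)/def2-SVP in the gas phase. The next functional brings a reaction energy that comes to -33.1 kcal/mol in electronic energy between the separate, relaxed molecules of the two sides at PBE0-D3(BJ)/def2-SVP//B3LYP-D3(BJ)/def2-SVP in the gas phase. The last level closes the series with a reaction energy that comes to -30.2 kcal/mol in electronic energy between the separate, relaxed molecules of the two sides at ωB97X-D/def2-SVP//B3LYP-D3(BJ)/def2-SVP in the gas phase.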